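In `[CH3:6][OH:7].C1COC([C:8](C2CC2)=[O:1])O1>>[CH2:6]=[O:7].C1COC([C@H:8](C2CC2)[OH:1])O1`, the bonds to be made are H6-C8 and H7-O1, and the bonds to be broken are H6-C6 and O7-H7. The step drawn here, read from left to right, is an uncatalysed transfer of two hydrogens from an alcohol to a carbonyl group. The alcohol is methanol: C6 carries O7 and three hydrogens, one of them H6, and O7 carries H7. The other molecule is a ketone. Its carbonyl carbon C8 is double-bonded to O1 and has two carbon neighbours. One neighbour belongs to a three-membered carbon ring. The other is the ring carbon standing between the two oxygens of a five-membered dioxolane ring. Across the step, C6-O7 rises to a double bond and C8-O1 drops to a single bond. The products are formaldehyde, `[CH2:6]=[O:7]`, and a secondary alcohol, `[OH:1][C@@H:8](C1CC1)C1OCCO1`, in which C8 now bears the former H6 and a hydroxyl group made of O1 and the former H7, and is drawn with one defined configuration. The two barriers told here count from the separated molecules; in this class two molecules meet at the saddle point; all at B3LYP-D3(BJ)/def2-SVP in the gas phase, the geometries and harmonic frequencies too. The energy that vibrations keep at absolute zero, the zero-point energy, differs between starting point and saddle point: that difference is added to the electronic barrier. The electronic barrier of this step, 19.5 kcal/mol, becomes 16.9 kcal/mol with zero-point energy: the correction amounts to -2.6 kcal/mol. 131 of this class's steps give a median correction of -2.4 kcal/mol; their middle four fifths span -2.9 kcal/mol to -2.0 kcal/mol; the step told here lies inside that range. A margin of 0.5 kcal/mol around the electronic barrier less 2.4 kcal/mol took in at least four in five of these steps: keep it for a further step. Here: 17.1 kcal/mol with the median correction, 16.9 kcal/mol by the calculation: 0.2 kcal/mol apart, inside the margin. With the geometries unchanged, a better level, ωB97M-V/def2-TZVP, gives this step an electronic barrier of 29.1 kcal/mol.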